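The reactant `C[CH2:5]CC(N)(O)[C:7](=O)[OH:4]` is a five-carbon chain with a carboxylic acid group at one end and a methyl group at the other. Its carboxyl carbon C7 bears the carbonyl oxygen and the hydroxyl oxygen O4, and the carbon bonded to C7 carries an amino group and a hydroxyl group. C5 is the methylene carbon next to the methyl group; it bears H5 and one further hydrogen. Between C5 and C7 the chain holds two carbons: a second methylene carbon and the carbon with the amino and hydroxyl groups. The step as drawn leads to `C[CH:5]1CC(N)(O)[C:7]1=O` and `[OH2:4]`. The steps of one class all share one pattern of changing bonds between the same elements; in this step a carbon-carbon bond forms, a hydrogen-oxygen bond forms, a carbon-hydrogen bond breaks and a carbon-oxygen bond breaks; the members are steps that start from one molecule, taken from two public data sets and computed anew. Of a structure only the changing bonds, and which of them have an atom in common, decide on membership; 10 non-hydrogen atoms is the largest member's size. On the side of the chain's methylene carbon, C5-H5 breaks; on the side of the acid group, C7-O4 breaks. The new bond O4-H5 makes water from O4, its hydrogen and H5. The new bond C5-C7 closes a four-membered carbon ring, a cyclobutanone, in which C7 is the ketone carbon, bonded to C5 and to the carbon with the amino and hydroxyl groups. C5 is now a ring carbon that bears the methyl group and one hydrogen. Barriers from the minimum at the reactant end of the path, in electronic energy, in the gas phase, on geometries optimised at B3LYP-D3(BJ)/def2-SVP. This step's barrier is 89.1 kcal/mol at B3LYP-D3(BJ)/def2-SVP and 90.7 kcal/mol at ωB97M-V/def2-TZVP: it moves by +1.6 kcal/mol. For that change the class's median is +2.1 kcal/mol over 37 steps computed alike; eight of ten lie between +0.9 kcal/mol and +3.9 kcal/mol; this step lies inside that span. For a next step of this class computed alike, add the class's median to its barrier at B3LYP-D3(BJ)/def2-SVP and allow 1.8 kcal/mol either way for the barrier at ωB97M-V/def2-TZVP: the sum lay that near in eight of ten or more of the steps counted. On this step itself the barrier at B3LYP-D3(BJ)/def2-SVP lies 1.6 kcal/mol from the one at ωB97M-V/def2-TZVP; the median added brings it to 91.2 kcal/mol, 0.5 kcal/mol away: within the allowance. This step belongs to the 37 steps counted.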